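Start with the drawing, and keep your eye on two carbons: `CCC(=O)[C:2](/[CH:5]=[CH:3]\[CH:1]=[CH:8]\C)=[C:4]=O>>CCC(=O)[C:2]1=[CH:5][CH:3]=[CH:1][C@@H:8](C)[C:4]1=O`. C4 is the central carbon of the ketene: it holds the oxygen by a double bond, and a second double bond ties it to C2. C2, right next to it, carries the ethyl ketone group and also the chain of C5, C3, C1 and C8. And C8, the end of that chain, carries a methyl group and one hydrogen.

What do you see on the right-hand side? C4 and C8 are now bonded to each other. C4-C8 forms, and it is the one new bond in the drawing. The product has a ring of six atoms. Read around the ring and you pass C2, C5, C3, C1, C8 and C4. Now do the bookkeeping for the rest of the ring. C4-C2 drops to a single bond. C5-C3 drops to a single bond, and C1-C8 drops to a single bond. C2-C5 rises to a double bond, and C3-C1 rises to a double bond. C4 ends as a ring ketone carbon, C8 as a ring carbon with the methyl group and a hydrogen, and the ethyl ketone group stays on C2.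

The step drawn here, read from left to right, is a six-electron ring closure of a dienylketene to a cyclohexa-2,4-dienone.

That gives you the bonds; now you need the path. Unless something else is named, an energy here is an electronic energy at B3LYP-D3(BJ)/def2-SVP in the gas phase, and a barrier is counted from the minimum at the reactant end of the path. Bond orders are Wiberg bond orders in the IAO basis.

You have the two ends of one bond to watch, C4 and C8. How long is C4-C8 on the way up the path? 24% into the stretch of the path in which the bonds change, the electronic energy at B3LYP-D3(BJ)/def2-SVP in the gas phase stands at 4.0 kcal/mol above the minimum at the reactant end of the path; C4-C8 is 2.42 Å long (bond order 0.12).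

Now turn to the top of the climb. Where does the transition state lie? The transition state lies at 47% of the stretch of the path in which the bonds change. How high is the barrier? The calculation gives a barrier of 5.8 kcal/mol in electronic energy above the minimum at the reactant end of the path at B3LYP-D3(BJ)/def2-SVP in the gas phase. Beside it stands a barrier of 10.0 kcal/mol in electronic energy above the minimum at the reactant end of the path at ωB97M-V/def2-TZVP//B3LYP-D3(BJ)/def2-SVP in the gas phase. How far has the bond change come at the transition state? Judged by how far the bond change has come at the transition state, 30% (under 40% early, over 60% late), the transition state is early; the per cent of the stretch says where it lies on the way, which is another measure.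

And what does C4-C8 look like at the next point along the path? 49% into the stretch of the path in which the bonds change, the electronic energy at B3LYP-D3(BJ)/def2-SVP in the gas phase stands at 5.8 kcal/mol above the minimum at the reactant end of the path; C4-C8 is 2.16 Å long (bond order 0.32). At 49% of that stretch the path is not yet at its end: the energy there lies 29.1 kcal/mol above the minimum at the product end of the path. The whole step has a reaction energy in electronic energy between the minima at the two ends of the path at B3LYP-D3(BJ)/def2-SVP in the gas phase that comes to -23.3 kcal/mol.

Where along the way is C4-C8 half changed? C4-C8 is half changed at 60% of the stretch of the path in which the bonds change. The path has a single stage.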